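Start with me at the reactant end of the path, and read the two molecules as drawn. On your left stands the azide `Clc1ccc([N:1]=[N+:3]=[N-:9])cc1`, a chain of three nitrogens, N1, N3 and N9, in which N1 carries a benzene ring with a chlorine on the opposite ring carbon. Beside it you have the alkyne `C[C:5]#[C:8]c1ccccn1`, whose triple bond joins C5 and C8; C5 carries a methyl group and C8 carries a pyridine ring. Written as one step, you get `Clc1ccc([N:1]=[N+:3]=[N-:9])cc1.C[C:5]#[C:8]c1ccccn1>>C[c:5]1[n:9][n:3][n:1](-c2ccc(Cl)cc2)[c:8]1-c1ccccn1`. The step drawn here, read from left to right, is a 1,3-dipolar cycloaddition of an azide to an alkyne.

Now trace the labels across the arrow with me. N1 ends up bonded to C8, and N9 ends up bonded to C5: two bonds form, N1-C8 and N9-C5. Notice the pairing: N1 and C8 are the two atoms that carry rings, while N9 and C5 are the free end of the chain and the carbon with the methyl group. N3 stays between N1 and N9. C8-C5 is drawn triple on the left and stands in the new ring on the right. Take the right-hand side on its own: `Cc1nnn(-c2ccc(Cl)cc2)c1-c1ccccn1` holds a five-membered ring with three nitrogens in a row and two carbons.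

Now the terms for all that comes: the level is B3LYP-D3(BJ)/def2-SVP in the gas phase, the energies are given in electronic energy and a barrier is counted from the complex of the two partners, unless something else is named. The charges are IAO charges and the bond orders are of Wiberg's kind, in the IAO basis.

Where do N1 and C8 stand, and N9 and C5, close to the opening of the stretch? 3% of the way along the stretch of the path in which the bonds change, the electronic energy at B3LYP-D3(BJ)/def2-SVP in the gas phase lies 17.7 kcal/mol above the complex of the two partners; N1-C8 measures 2.49 Å (bond order 0.07), N9-C5 measures 2.43 Å (0.09).

Where does the transition state lie? The transition state is reached at 28% of the stretch of the path in which the bonds change.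

How high is it? The computed answer is a barrier that comes to 23.8 kcal/mol in electronic energy above the complex of the two partners at B3LYP-D3(BJ)/def2-SVP in the gas phase. Right beside it stands a barrier that comes to 26.9 kcal/mol in electronic energy above the complex of the two partners at ωB97M-V/def2-TZVP//B3LYP-D3(BJ)/def2-SVP in the gas phase.

Is this transition state early or late? Early or late is judged here by the bond orders: on average the two forming bonds have come 22% of their way at the transition state (early under 40%, late over 60%), which makes it early; the place on the way, in per cent of the stretch, is a second measure. Along the path the bonds change in one stage.

Now look at N1-C8 and N9-C5 once more, towards the close of the stretch. 97% of the way along the stretch of the path in which the bonds change, the electronic energy at B3LYP-D3(BJ)/def2-SVP in the gas phase lies 37.3 kcal/mol below the complex of the two partners; N1-C8 measures 1.46 Å (bond order 1.12), N9-C5 measures 1.38 Å (1.26). The path goes on beyond the point at 97% of that stretch: the energy there is still 21.5 kcal/mol above the minimum at the product end of the path. The calculation gives a reaction energy that comes to -58.8 kcal/mol in electronic energy between the minima at the two ends of the path at B3LYP-D3(BJ)/def2-SVP in the gas phase.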